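Reading `CC(C)(C)[C:6]1=[CH:4][CH2:8][O:5][S@:9](=O)[CH2:2]1>>CC(C)(C)[C:6]([CH:4]=[CH2:8])=[CH2:2].O=[S:9]=[O:5]`, the bonds that have to break are C2-S9 and C8-O5. The step drawn here, read from left to right, is a retro-hetero-Diels-Alder loss of sulfur dioxide from a sultine to a diene.

The reactant `CC(C)(C)[C:6]1=[CH:4][CH2:8][O:5][S@:9](=O)[CH2:2]1` is a six-membered ring of four carbons, one oxygen and one sulfur. Going round it from the alkene, C6 carries the tert-butyl group and is double-bonded to C4, which bears one hydrogen. C4 is joined to C8, a methylene carbon, and C8 is joined to the ring oxygen O5. O5 is bound to S9, which holds a further oxygen outside the ring by a double bond. S9 closes back to C6 through a second methylene carbon, C2. S9 is a stereocentre as drawn.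

Both bonds that break are ring bonds, one at sulfur and one at oxygen, and they cut the ring into a chain of four carbons and a fragment of sulfur with two oxygens. No new bond joins atoms that were apart in the reactant. The other four changes lie on bonds already there: C2-C6 rises to a double bond, C4-C8 rises to a double bond, C6-C4 drops to a single bond, and O5-S9 rises to a double bond.

The carbon fragment is the diene `[CH2:8]=[CH:4][C:6](=[CH2:2])C(C)(C)C`, with C2 and C8 now methylene ends and the tert-butyl group still on C6. The sulfur fragment is `O=[S:9]=[O:5]`, in which S9 holds both oxygens by double bonds and is a stereocentre no more.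

On geometries from B3LYP-D3(BJ)/def2-SVP throughout: electronic energies in the gas phase, with barriers from the reactant at its lowest located minimum. Between B3LYP-D3(BJ)/def2-SVP and B3LYP-D3(BJ)/def2-TZVP this step's barrier moves by -4.1 kcal/mol: from 19.9 kcal/mol to 15.8 kcal/mol. Eight of ten of the 78 steps of its class computed alike show a move between -5.3 kcal/mol and -3.2 kcal/mol, with a median of -4.6 kcal/mol: this step lies inside that span. The barrier at B3LYP-D3(BJ)/def2-SVP with the class's median added came within 1.4 kcal/mol of the barrier at B3LYP-D3(BJ)/def2-TZVP in eight of ten or more of these steps: allow for as much on a next step of the class. On this step itself 19.9 kcal/mol with the median added gives 15.3 kcal/mol, 0.5 kcal/mol from the 15.8 kcal/mol at B3LYP-D3(BJ)/def2-TZVP: within that allowance.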